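In `C[c:5]1[n:6][n:9][cH:2][n:3][n:7]1.CCC[CH:11]=[CH2:10]>>CCC[C@@H:11]1[C@@H:2]2[N:9]=[N:6][C@@:5](C)([N:7]=[N:3]2)[CH2:10]1`, C5 of the six-membered ring carries a methyl group, C2 carries a hydrogen, C11 of the alkene carries a propyl group and C10 is a methylene end. C2 and C5 stand opposite each other in the ring, and each is flanked by two ring nitrogens. Two bonds form, C5-C10 and C2-C11, so a new bridge of two carbons spans the ring. C10-C11 drops to a single bond, while N7-N3 and N6-N9 rise to double bonds. The step drawn here, read from left to right, is a Diels-Alder reaction of an azine with an alkene.

The forecaster reasoned that the methyl group on C5 would raise the barrier by leaving the ring less electron-poor than an unsubstituted one. The propyl group on C11 should help the match with the ring, but a simple alkyl alkene should stay a sluggish partner. The forecaster reasoned that two strong new carbon-carbon sigma bonds would outweigh the lost carbon-carbon pi bond and the stabilisation given up by the ring. The two nitrogen-nitrogen bonds should gain as azo double bonds. The bicyclic adduct should pay some of that back, and the step should still run clearly downhill.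

For the numbers, unless something else is named, an energy here is an electronic energy at ωB97M-V/def2-TZVP on geometries from B3LYP-D3(BJ)/def2-SVP in the gas phase, and a barrier is counted from the separated molecules. The calculation finds a 12.5 kcal/mol barrier in electronic energy above the separated molecules at ωB97M-V/def2-TZVP//B3LYP-D3(BJ)/def2-SVP in the gas phase. The blind forecast of 22.0 kcal/mol for the barrier in electronic energy above the separated molecules at ωB97M-V/def2-TZVP//B3LYP-D3(BJ)/def2-SVP in the gas phase lies 9.5 kcal/mol over the calculated value.

Zero-point motion turns this into a 14.6 kcal/mol barrier in electronic energy with zero-point energy above the separated molecules at ωB97M-V/def2-TZVP//B3LYP-D3(BJ)/def2-SVP in the gas phase. Thermal corrections to the enthalpy bring a 13.6 kcal/mol barrier in enthalpy above the separated molecules at ωB97M-V/def2-TZVP//B3LYP-D3(BJ)/def2-SVP in the gas phase. The free energy of activation is the difference in Gibbs free energy between the transition state and the separated molecules at a given temperature and standard state. This quantity appears as a 29.2 kcal/mol barrier in free energy (harmonic, 1 atm) above the separated molecules at ωB97M-V/def2-TZVP//B3LYP-D3(BJ)/def2-SVP in the gas phase. Going from electronic energy to free energy (harmonic, 1 atm) at B3LYP-D3(BJ)/def2-SVP in the gas phase raises the barrier, counted from the separated molecules, by 16.7 kcal/mol. Treating the low modes after Grimme yields a 28.9 kcal/mol barrier in free energy (low modes after Grimme, 1 atm) above the separated molecules at ωB97M-V/def2-TZVP//B3LYP-D3(BJ)/def2-SVP in the gas phase. The change of standard state appears in a 27.3 kcal/mol barrier in free energy (harmonic, 1 M) above the separated molecules at ωB97M-V/def2-TZVP//B3LYP-D3(BJ)/def2-SVP in the gas phase. With both changes of treatment, the step faces a 27.0 kcal/mol barrier in free energy (low modes after Grimme, 1 M) above the separated molecules at ωB97M-V/def2-TZVP//B3LYP-D3(BJ)/def2-SVP in the gas phase.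

The step leads to the bicyclic adduct. It has a reaction energy in electronic energy between the separate, relaxed molecules of the two sides at ωB97M-V/def2-TZVP//B3LYP-D3(BJ)/def2-SVP in the gas phase that comes to -26.9 kcal/mol. The blind forecast of -21.0 kcal/mol for the reaction energy in electronic energy between the separate, relaxed molecules of the two sides at ωB97M-V/def2-TZVP//B3LYP-D3(BJ)/def2-SVP in the gas phase lies 5.9 kcal/mol over the calculated value. The path has a reaction energy in electronic energy between the minima at the two ends of the path at ωB97M-V/def2-TZVP//B3LYP-D3(BJ)/def2-SVP in the gas phase that comes to -22.5 kcal/mol. The same path also has a reaction energy in electronic energy between the minima at the two ends of the path at B3LYP-D3(BJ)/def2-SVP in the gas phase that comes to -17.5 kcal/mol.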